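On seeing `O=[C:4]=[CH2:7].[H]/N=[C:9](/N(C)O)[OH:2]>>[H]/N=[C:9](/N(C)O)[CH2:7][C:4](=O)[OH:2]`, the forecaster thought of a four-center rearrangement with an exchange of partners. Partner A is `[H]/N=[C:9](\[OH:2])N(C)O`, which bears O2 and C9, and partner B is `[CH2:7]=[C:4]=O`, which bears C4 and C7. In the drawing, C9 carries two nitrogens and the oxygen O2, while C7 is the methylene end of partner B. Reading the two sides against each other, C7-C9 forms, C4-O2 forms, C9-O2 breaks and C7-C4 drops to a single bond. The reacting atoms O2, C4, C7 and C9 form a ring of four atoms at the transition state.

What should such a step cost? The forecaster reasoned that attack of O2 on C4 should come easily. It judged C4 strongly electrophilic. The charge would pass on to C7, and that carbon should then be carbanion-like and ready to bond to C9. The other part of the event was thought to be the difficult one. C9 should be a poor electrophile because two nitrogens would stabilise it. It would have to accept C7 and expel its own oxygen in one movement, and that oxygen should lose its conjugation. The forecaster thought the four-membered arrangement costly too, and it reasoned that this cost would come on top of the addition alone. From these costs the forecaster inferred one figure for the barrier above the complex of the two partners.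

What should the transition state look like? The forecaster reasoned that the attack of O2 would lead the event. C4-O2 should therefore be the bond nearer completion at the transition state. C7-C9 should trail behind it, since C9 would be the less willing carbon. The breaking bond C9-O2 should lie in between. The forecaster expected a transition state near the middle of the path because one forming bond would be largely made and the other partly made.

What stands at the top of the path? The calculation locates a saddle point with a single imaginary frequency of 563i cm-1. Along the path the bonds change in one stage.

Which bonds carry the motion of that mode? C4-O2 makes up 45% of the stretching of the three forming and breaking bonds in the imaginary mode, and C9-O2 makes up 41% of the stretching of the three forming and breaking bonds in the imaginary mode. C7-C9 makes up 15% of the stretching of the three forming and breaking bonds in the imaginary mode.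

How high is the saddle point? What follows is electronic energy at M06-2X/def2-TZVP on geometries from B3LYP-D3(BJ)/def2-SVP in the gas phase wherever nothing else is named, with each barrier counted from the complex of the two partners. On the geometries optimised at B3LYP-D3(BJ)/def2-SVP, the saddle point's and those of the minima on both sides, the barrier in electronic energy above the complex of the two partners in the gas phase comes to 56.4 kcal/mol at B3LYP-D3(BJ)/def2-SVP, 53.8 kcal/mol at ωB97M-V/def2-TZVP and 56.8 kcal/mol at M06-2X/def2-TZVP. The blind forecast of 32.0 kcal/mol for the barrier in electronic energy above the complex of the two partners at M06-2X/def2-TZVP//B3LYP-D3(BJ)/def2-SVP in the gas phase lies 24.8 kcal/mol under the calculated value.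

And the step as a whole? Its two ends are separated by a reaction energy of -28.9 kcal/mol in electronic energy between the minima at the two ends of the path at M06-2X/def2-TZVP//B3LYP-D3(BJ)/def2-SVP in the gas phase.

What does it take to bring the partners into the shape of the saddle point? The electronic distortion energy of partner A at B3LYP-D3(BJ)/def2-SVP in the gas phase, 57.5 kcal/mol, is larger than that of partner B, 16.1 kcal/mol. Against these costs stands an electronic interaction energy of -23.3 kcal/mol between the two distorted partners at the transition state at B3LYP-D3(BJ)/def2-SVP in the gas phase.

How long are the changing bonds? The new carbon-carbon bond ends with C7-C9 measuring 1.51 Å at the product end of the path, and the saddle point has C7-C9 measuring 1.68 Å at the transition state. The forecast of 2.25 Å for C7-C9 is 0.57 Å longer than the calculated value.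

The new carbon-oxygen bond ends with C4-O2 measuring 1.35 Å at the product end of the path, and the optimised saddle point has C4-O2 measuring 2.07 Å at the transition state. The forecast of 1.85 Å for C4-O2 is 0.22 Å shorter than the calculated value.

The bond that breaks starts with C9-O2 measuring 1.36 Å at the reactant end of the path, and then the saddle point has C9-O2 measuring 1.61 Å at the transition state.

Which way does charge move between the partners? The gap from the HOMO of partner B to the LUMO of partner A at B3LYP-D3(BJ)/def2-SVP, 7.5 eV, is larger than the gap from the HOMO of partner A to the LUMO of partner B at B3LYP-D3(BJ)/def2-SVP, 5.1 eV. The bond orders are of Wiberg's kind, in the IAO basis and the charges are IAO charges, at B3LYP-D3(BJ)/def2-SVP. Partner B has given up 0.40 e of charge at the transition state, and partner A has taken up 0.40 e of charge at the transition state.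

How far has each bond come? The saddle point holds C7-C9 with a bond order of 0.72 at the transition state, C4-O2 with a bond order of 0.23 and C9-O2 with a bond order of 0.63. C7-C9 has covered 73% of the way to its product bond order, and C4-O2 has covered 21% of the way to its product bond order. C9-O2 has covered 39% of the way to its product bond order. Along the path C7-C9 changes before C4-O2, and along the path C7-C9 changes before C9-O2. The blind forecast that C4-O2 would lead and C7-C9 would trail does not hold. The three forming and breaking bonds have made 44% of their change in bond order on average at the transition state. The blind forecast that the transition state would be central holds: the transition state is central.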